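I begin with what the forecaster could see. It could see the structures, the bonds that change, the level and the medium. It could see no number of the calculation. So I start from the drawing too: `CC(=O)OCC[S:6]C.C/C=C/[CH2:8][Br:3]>>C/C=C/[CH2:8][S@@+:6](C)CCOC(C)=O.[Br-:3]`. As drawn, from left to right, this step is a bimolecular alkylation of a sulfide by an alkyl halide to a sulfonium salt. Partner A is `C[S:6]CCOC(C)=O`, which bears S6, and partner B is `C/C=C/[CH2:8][Br:3]`, which bears Br3 and C8.

I read the structures before anything else. S6 carries a methyl group and a two-carbon chain that ends at the ester oxygen. C8 is a methylene carbon, bonded to Br3 and to one end of a carbon-carbon double bond. S6-C8 forms and C8-Br3 breaks. S6 ends up with three carbon neighbours and a positive charge, and Br3 leaves as bromide. Two neutral molecules give a cation and an anion. That much is on the page.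

Now the reasoning from the page. The forecaster reasoned that C8 should take the attack readily. It thought the neighbouring double bond would help at the transition state. It also thought that the lack of branching at C8 would leave the backside approach open. The forecaster judged sulfur to be a soft nucleophile well suited to a soft carbon. It assumed that bromide would leave well. The forecaster argued that a polar medium should help the separating charges and bring the barrier down. From these points it concluded that a single figure could be named for the barrier above the complex. For the geometry, the forecaster expected both partial bonds to be stretched at the transition state. It guessed one and the same length for S6-C8 and C8-Br3. The forecaster reasoned that the bond changes should be fairly symmetric. It concluded that the transition state would be central.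

I open the calculation now, and I take the geometry bond by bond. I start with the bond that breaks. The path opens with C8-Br3 at 2.03 Å at the reactant end of the path. The saddle point has C8-Br3 at 2.76 Å at the transition state. The forecast of 2.45 Å for C8-Br3 was 0.31 Å too short.

Now the bond that forms. At the saddle point I find S6-C8 at 2.65 Å. The forecast of 2.45 Å for S6-C8 was 0.20 Å too short. The path then reaches S6-C8 at 1.86 Å at the product end of the path.

Is this a true saddle point, and what moves in it? The structure has a single imaginary frequency of 182i cm-1. S6-C8 makes up 54% of the stretching of the two forming and breaking bonds in the imaginary mode. The three reacting atoms make an angle S6-C8-Br3 of 161° at the transition state.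

How far has each bond come? The bond orders are of Wiberg's kind, in the IAO basis, at B3LYP-D3(BJ)/ma-def2-SVP (with p functions on hydrogen). The saddle point carries a bond order of 0.28 for S6-C8 at the transition state and a bond order of 0.28 for C8-Br3. S6-C8 stands at 30% of its change in bond order. C8-Br3 stands at 69% of its change in bond order. On average the two forming and breaking bonds stand at 49% of their change in bond order. The blind forecast that the transition state would be central holds: the saddle point is central.

Next I look at the orbitals of the two partners. The gap from the HOMO of partner A to the LUMO of partner B at B3LYP-D3(BJ)/ma-def2-SVP (with p functions on hydrogen), 5.1 eV, is smaller than the gap from the HOMO of partner B to the LUMO of partner A at B3LYP-D3(BJ)/ma-def2-SVP (with p functions on hydrogen), 6.8 eV.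

Energies come next, so I fix the convention. Barriers are counted from the complex of the two partners; unless something else is named they are given in electronic energy, in a conductor-like polarizable continuum model of acetonitrile, at ωB97X-D/def2-TZVP//B3LYP-D3(BJ)/ma-def2-SVP (with p functions on hydrogen); the geometries were optimised in that medium too. I begin with the cost of shape. Partner A needs 0.7 kcal/mol of electronic energy to distort partner A into its transition-state shape at B3LYP-D3(BJ)/ma-def2-SVP (with p functions on hydrogen) in a conductor-like polarizable continuum model of acetonitrile. Partner B needs 14.1 kcal/mol of electronic energy to distort partner B into its transition-state shape at B3LYP-D3(BJ)/ma-def2-SVP (with p functions on hydrogen) in a conductor-like polarizable continuum model of acetonitrile. Against those costs stands an electronic interaction energy of -10.3 kcal/mol between the two distorted partners at the transition state at B3LYP-D3(BJ)/ma-def2-SVP (with p functions on hydrogen) in a conductor-like polarizable continuum model of acetonitrile.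

Where does the step end? The calculation has a -6.5 kcal/mol reaction energy in electronic energy between the minima at the two ends of the path at ωB97X-D/def2-TZVP//B3LYP-D3(BJ)/ma-def2-SVP (with p functions on hydrogen) in a conductor-like polarizable continuum model of acetonitrile.

One question remains: how high is the pass? One figure is a barrier of 4.6 kcal/mol in electronic energy above the separated molecules at B3LYP-D3(BJ)/ma-def2-SVP (with p functions on hydrogen) in a conductor-like polarizable continuum model of acetonitrile. The other is a barrier of 16.9 kcal/mol in electronic energy above the complex of the two partners at ωB97X-D/def2-TZVP//B3LYP-D3(BJ)/ma-def2-SVP (with p functions on hydrogen) in a conductor-like polarizable continuum model of acetonitrile. The blind forecast of 17.0 kcal/mol for the barrier in electronic energy above the complex of the two partners at ωB97X-D/def2-TZVP//B3LYP-D3(BJ)/ma-def2-SVP (with p functions on hydrogen) in a conductor-like polarizable continuum model of acetonitrile was 0.1 kcal/mol too high, which counts as a hit.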